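At the centre of `COc1cccc([C@@:9]2(C)[CH:7]=[CH:3][CH2:6][S:8]2(=O)=O)c1>>COc1cccc(/[C:9](C)=[CH:7]/[CH:3]=[CH2:6])c1.O=[S:8]=O` stands C9, which bears no hydrogen: it carries a methyl group and a benzene ring with a methoxy group meta to the point of attachment, and its two remaining bonds are to S8 and C7. S8 bears two oxygens, each drawn with a double bond, and its other carbon partner is C6, a methylene carbon with two hydrogens. C7 and C3 each carry one hydrogen and are joined by a double bond.

As drawn, from left to right, this step is a cheletropic loss of sulfur dioxide from a 3-sulfolene to a diene.

What is the molecule on the left? It is one neutral molecule built on a five-membered ring of one sulfur atom and four carbon atoms. The ring carbon that bears the aryl group is drawn as a stereocentre with a defined configuration.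

What stands on the right? There are two separate neutral molecules. One is an open-chain diene whose four chain carbons run in the order C9, C7, C3, C6, with C6 as a methylene end. The other is sulfur dioxide, in which S8 keeps company with its two oxygens and is bonded to no carbon.

Which bonds are gone? C9-S8 breaks and C6-S8 breaks, so the ring opens.

Which bonds are new? No bond forms between atoms that were unbonded on the left. C9-C7 rises to a double bond, and C3-C6 rises to a double bond. C7-C3 drops to a single bond.

What becomes of the stereocentre? In the diene, C9 is no stereocentre, and the C9-C7 double bond is drawn with a defined geometry.

One set of geometries, optimised at B3LYP-D3(BJ)/def2-SVP, serves both levels; by reaction energy is meant the difference between the separate, relaxed molecules of the two sides; all energies are electronic energies in the gas phase.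

For this step the calculation gives a reaction energy of 6.9 kcal/mol at B3LYP-D3(BJ)/def2-SVP and of 8.6 kcal/mol at B3LYP-D3(BJ)/def2-TZVP: the reaction energy shifts by +1.7 kcal/mol.

Over 493 counted steps of this class, the median shift is +4.1 kcal/mol, with eight of ten between +2.3 kcal/mol and +5.6 kcal/mol; this step, one of those counted, lies under that span.

With a further step of this class in hand, the class's rule gives that step's reaction energy at B3LYP-D3(BJ)/def2-TZVP as the one at B3LYP-D3(BJ)/def2-SVP plus 4.1 kcal/mol, give or take 1.8 kcal/mol, that span's farthest reach from its median; that margin is on the change of level alone.

Applied to this step, the rule turns 6.9 kcal/mol into 11.0 kcal/mol (plus 4.1 kcal/mol), against 8.6 kcal/mol at B3LYP-D3(BJ)/def2-TZVP; the difference, 2.4 kcal/mol, is outside the margin.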